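What sits at the reacting atoms, straight off the drawing: `O=c1o[cH:7][cH:6][cH:3][c:8]1Cl.Br[C:9]#[CH:2]>>O=C1O[C@H:7]2[CH:6]=[CH:3][C@:8]1(Cl)[CH:2]=[C:9]2Br`.

As drawn, from left to right, this step is a Diels-Alder reaction of a 2-pyrone with an alkyne.

On the pyrone ring, C8 carries the chlorine and is bonded to the carbonyl carbon, while C7 carries a hydrogen and is bonded to the ring oxygen. C3 and C6 lie between them, each with one hydrogen. In the alkyne, C9 carries the bromine and C2 a hydrogen. Two bonds form: C8-C2 joins the chlorine-bearing carbon to the hydrogen-bearing alkyne carbon, and C7-C9 joins the carbon on the ring oxygen to the bromine-bearing alkyne carbon. C6-C7 and C8-C3 are drawn as the ring's double bonds in the pyrone, and each drops to a single bond. C3-C6 rises to a double bond. C2-C9, triple in the alkyne, is a double bond in the product. In the product, three two-atom bridges link C7 and C8: the ester oxygen with the carbonyl carbon, C6 with C3, and C9 with C2. C8 is bonded to chlorine, the carbonyl carbon, C3 and C2; C7 to oxygen, hydrogen, C6 and C9.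

The geometries are those optimised in the gas phase, and a solvent model enters by single-point energies on them; all barriers rest on electronic energies from B3LYP-D3(BJ)/def2-SVP; a barrier is counted from the separated molecules.

For this step a barrier of 17.3 kcal/mol in the gas phase stands beside one of 18.1 kcal/mol in a conductor-like polarizable continuum model of toluene; that makes a shift of +0.8 kcal/mol.

Taking the 389 counted steps of the class together, the median of the shifts is +0.7 kcal/mol, and +0.3 kcal/mol to +1.2 kcal/mol is the span of eight in ten; this step is one of the counted; it lies within that span.

For a further step that belongs to this class, the estimate of the barrier in the conductor-like model of toluene is the value in the gas phase plus 0.7 kcal/mol, in most cases within 0.5 kcal/mol, the farthest that the span runs from its median; the margin tells how well the one medium's barrier can stand in for the other's, nothing on the continuum model's accuracy; the margin of this class is larger than half of its median shift (0.5 kcal/mol against 0.7 kcal/mol): in eight of ten counted steps the barrier shifts the same way, by +0.3 kcal/mol at one end and +1.2 kcal/mol at the other.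

Taking this step as the case, 17.3 kcal/mol plus 0.7 kcal/mol is 18.0 kcal/mol; computed in the conductor-like model of toluene, the barrier is 18.1 kcal/mol; the two lie 0.1 kcal/mol apart, inside the margin; without the 0.7 kcal/mol of the rule the gap is 0.8 kcal/mol.

How often such an estimate holds was counted on some computed cases of the class; for further cases it may hold less often.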